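`C[N:4]1[C:3](=[O:6])[C:7](=O)[C:9](CC#N)=[C:1]1C(F)(F)F>>C/[N:4]=[C:1](\C(F)(F)F)[C:9](CC#N)=[C:7]=O.[C-:3]#[O+:6]`

`CC(=O)N(C)[C:9]1=[C:1](C(F)(F)F)[N:4](C)[C:3](=[O:6])[C:7]1=O>>CC(=O)N(C)[C:9](/[C:1](C(F)(F)F)=[N:4]/C)=[C:7]=O.[C-:3]#[O+:6]`

Taken from left to right as drawn, each of the two reactions is a loss of carbon monoxide from a pyrrole-2,3-dione to an imidoylketene.

The cyanomethyl member and the acetyl(methyl)amino member share one five-membered ring on the left-hand side, made up of N4, C3, C7, C9 and C1. In both, N4 carries a methyl group and C1 a trifluoromethyl group, C3 and C7 are carbonyl carbons, with O6 on C3, and C9 and C1 share the ring's double bond. The right-hand side of each reaction holds two molecules: carbon monoxide, made of C3 and O6, and an open-chain imidoylketene in which C1 links N4 to C9 and C9 links C1 to C7. N4-C3 and C3-C7 are gone, and the ring is gone with them. No bond on the right-hand side joins two atoms that are unconnected on the left-hand side. N4-C1 rises to a double bond, as does C7-C9, C9-C1 drops to a single bond, and C3-O6 rises to a triple bond.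

The one changed group stands on C9, on both sides of each reaction. In the cyanomethyl member, C9 is bonded to a methylene carbon that bears the cyano group; in the acetyl(methyl)amino member, it is bonded to a nitrogen that bears a methyl and an acetyl group. C9 is thus an atom with two changing bonds, C7-C9 and C9-C1. Neither broken bond touches C9, but C7, one end of C3-C7, is bonded to it.

Gas phase and electronic energy are common to the four reaction energies; the structures of reactants and products were optimised once, at B3LYP-D3(BJ)/def2-SVP, and both levels use them; which member has the lower, that is the more negative, reaction energy is said only for differences above 1.0 kcal/mol; both reaction energies are defined alike: the difference between the separate, relaxed molecules of the two sides, with the left-hand side subtracted. At M06-2X/def2-TZVP the reaction energy of the cyanomethyl member is 28.4 kcal/mol and that of the acetyl(methyl)amino member 30.0 kcal/mol; the difference comes to 1.6 kcal/mol, and the lower value belongs to the cyanomethyl member. At ωB97M-V/def2-TZVP, 29.4 kcal/mol is computed as the reaction energy of the cyanomethyl member, 30.1 kcal/mol as that of the acetyl(methyl)amino member; neither is named as the lower, since 0.7 kcal/mol is too close to call. On paper, the acetyl(methyl)amino member's reaction forwards and the cyanomethyl member's backwards add up to an exchange, whose energy is the acetyl(methyl)amino member's reaction energy less the cyanomethyl member's. From M06-2X/def2-TZVP to ωB97M-V/def2-TZVP, +1.0 kcal/mol is the shift of the cyanomethyl member's reaction energy and +0.1 kcal/mol that of the acetyl(methyl)amino member's; the difference between the two changes by 0.9 kcal/mol, from +1.6 kcal/mol to +0.7 kcal/mol. From 158 reactions of this class 252 pairs were formed and counted: the median sizes are 0.3 kcal/mol for the shift of a reaction energy and 0.3 kcal/mol for the change of a difference; in eight pairs out of ten the change stays at 0.6 kcal/mol or less; a lower member can be named at M06-2X/def2-TZVP in 190 pairs: at ωB97M-V/def2-TZVP the same member is lower in 181, the other in none, and the call is too close in 9; this pair was itself counted for the class. For a pair of the class that was not counted, no correction is applied: the difference at M06-2X/def2-TZVP is taken over at ωB97M-V/def2-TZVP, and eight times out of ten that misses by 0.6 kcal/mol or less; the ranking is kept in 181 of 190 ranked pairs; for a single reaction energy the median shift, 0.3 kcal/mol, is not above the 0.3 kcal/mol by which a difference changes; agreement between the two settings is counted; the accuracy of either level is a separate matter. Held against that rule, this pair's difference changes by 0.9 kcal/mol, outside the rule's 0.6 kcal/mol; at M06-2X/def2-TZVP the lower reaction energy belongs to the cyanomethyl member; at ωB97M-V/def2-TZVP the call is too close.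

How often such an estimate holds was counted on some computed cases of the class; for further cases it may hold less often.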